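`CCC(=O)/[CH:7]=[CH:2]/[CH:6]=[CH:4]\[CH:1]=[C:5]=[O:8]`

C5-C7 is the one new bond of the step `CCC(=O)/[CH:7]=[CH:2]/[CH:6]=[CH:4]\[CH:1]=[C:5]=[O:8]>>CCC(=O)[C@@H:7]1[CH:2]=[CH:6][CH:4]=[CH:1][C:5]1=[O:8]`; C5-C1, C4-C6 and C2-C7 each drop to a single bond, and C1-C4 and C6-C2 each rise to a double bond. No pair of atoms bonded on the left comes apart on the right. The step drawn here, read from left to right, is a six-electron ring closure of a dienylketene to a cyclohexa-2,4-dienone. The reactant is an open chain in which C5, C1, C4, C6, C2 and C7 are linked in that sequence. C5 is the ketene carbon, doubly bonded to C1 and to O8. C4-C6 is drawn cis, with C1 and C2 on the same side, and C2-C7 is drawn trans, with C6 and the propanoyl group on opposite sides. Each of C1, C4, C6, C2 and C7 bears one hydrogen, and C7 also bears the propanoyl group, an ethyl ketone. The product is a ring of those same six carbons. In it C5 is a ketone carbon bonded to C1, C7 and O8. C7 is a saturated stereocentre, drawn with one defined configuration, and it stands between two carbonyl carbons, C5 and that of the propanoyl group. The geometries come from B3LYP-D3(BJ)/def2-SVP and stay the same at both levels; the energies are electronic, in the gas phase; each reaction energy is taken between the reactant and the product, each at its lowest located minimum. For this step the calculation gives a reaction energy of -17.8 kcal/mol at M06-2X/def2-TZVP and of -20.6 kcal/mol at ωB97M-V/def2-TZVP, a shift of -2.8 kcal/mol. Among the 127 steps counted for this class, shifts run from -3.1 kcal/mol to -1.8 kcal/mol in eight cases of ten, with a median of -2.3 kcal/mol; this step is among those counted and lies inside that span. For a further step of this class, take 2.3 kcal/mol off the value at M06-2X/def2-TZVP, and the result estimates its reaction energy at ωB97M-V/def2-TZVP, usually to within 0.8 kcal/mol (how far the span above reaches from its median); that margin is on the change of level alone. Applied to this step, the rule turns -17.8 kcal/mol into -20.1 kcal/mol (less 2.3 kcal/mol); the value computed at ωB97M-V/def2-TZVP is -20.6 kcal/mol; 0.5 kcal/mol apart, inside the margin.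

How often such an estimate holds was counted on some computed cases of the class; for further cases it may hold less often.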